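In `C[SiH:9](C)[CH2:2]/[CH:4]=[CH:1]/c1ccccc1Cl` the silicon atom Si9 carries two methyl groups and one hydrogen, and its fourth bond goes to C2. C2 is a methylene carbon: two hydrogens, a bond to Si9 and a single bond to C4. C4 bears one hydrogen and is joined by a double bond to C1. C1 bears one hydrogen and a phenyl ring, and that ring has a chlorine on the carbon next to the one attached to C1. The reacting atoms thus form a chain of four, Si9, C2, C4, C1, with silicon at one end and the chlorinated ring on the other.

What stands on the same atoms at the other side of the step? The product is `C[SiH:9](C)[C@@H:1](c1ccccc1Cl)[CH:4]=[CH2:2]`. Si9 still carries its two methyl groups and its hydrogen, and its fourth bond now goes to C1. C1 bears one hydrogen, the chlorinated phenyl ring, Si9 and C4: four different groups, and the structure is drawn with one definite arrangement at this carbon. C4 bears one hydrogen and C2 is a terminal methylene end with two hydrogens, the two joined by a double bond. Both structures hold the same atoms.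

What kind of step links the two structures?

As drawn, from left to right, this step is a 1,3-silyl shift of an allylsilane.

Which bonds change? Si9-C1 forms and Si9-C2 breaks. C2-C4 rises to a double bond, and C4-C1 drops to a single bond. The three carbons C2, C4 and C1 stay joined in the same sequence, and the silicon atom, with everything it carries, changes its place from one end of this chain of three to the other.

What does silicon leave, and what does it reach? The carbon it leaves, C2, bears two hydrogens and no other group. The carbon it reaches, C1, bears one hydrogen and the chlorinated phenyl ring. In the reactant the double bond stands directly on that ring; in the product C1 lies between the ring and the double bond, and the chlorine stays on its ring carbon throughout.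

At B3LYP-D3(BJ)/def2-SVP in the gas phase: electronic energies, counted from the minimum at the reactant end of the path; a bond's progress is the share made of its change in Wiberg bond order between the path's two ends. The step has a barrier of 46.4 kcal/mol and a reaction energy of +4.6 kcal/mol. The saddle point in numbers: Si9-C1 2.40 Å (bond order 0.21) and Si9-C2 2.48 Å (bond order 0.19).

On the mean the two forming and breaking bonds have come 52% of their way at the saddle point; the 45 steps of its class computed alike show a median of 52%, eight of ten between 50% and 54%: this step lies inside that span. Cut in two at their median reaction energy, +4.2 kcal/mol, these steps part so: the less uphill half has its saddle points at a median of 51%, the other half at 53%: in this class the bonds have come less far at the saddle points of the less uphill steps; this step is of the more uphill half. Three classes, computed alike and ordered by their median reaction energies, each with that median and, behind it, the median of how far the bonds have come at its saddle points: 32 steps of the kind an uncatalysed four-centre hydrosilylation of a carbonyl group: -36.1 kcal/mol, 42%; 219 steps of the kind a Diels-Alder reaction of an azine with an alkene: -6.8 kcal/mol, 42%; this step's own class, 45 steps: +4.2 kcal/mol, 52%. Over the steps of this step's class the bond in Si9-C1's place is the further along at the saddle point in 0 of every 100, the one in Si9-C2's place in 100; in 0 the two are level or no call can be made; in this step Si9-C2 is the further along. Within 2 points of the median of this step's class: there lie eight of ten or more of its steps, and so much a next step of the class has to allow for; less far the less uphill that next step is. At the more reliable ωB97M-V/def2-TZVP the median reaction energy for the Diels-Alder reaction of an azine with an alkene would be about -13 kcal/mol in place of -6.8 kcal/mol.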